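`C1C[N+:1]([O-:7])=[CH:9]C1.CO/[CH:8]=[CH:6]/C>>CO[C@H:8]1[O:7][N:1]2CCC[C@@H:9]2[C@@H:6]1C`

`C1C[N+:1]([O-:7])=[CH:9]C1.C/[CH:6]=[CH:8]/C>>C[C@@H:6]1[C@@H:9]2CCC[N:1]2[O:7][C@H:8]1C`

Taken from left to right as drawn, each of the two reactions is a 1,3-dipolar cycloaddition of a nitrone to an alkene.

Both reactions start from the same nitrone, a five-membered ring with N1 doubly bonded to C9 and with O7 on N1; N1 carries a formal plus charge and O7 a formal minus charge. The second molecule on the left-hand side is an alkene with a C6-C8 double bond and a methyl group on C6: `C/[CH:6]=[CH:8]/OC` in the methoxy member, `C/[CH:6]=[CH:8]/C` in the methyl member. Each right-hand side is a single molecule, `CO[C@H:8]1[O:7][N:1]2CCC[C@@H:9]2[C@@H:6]1C` in the methoxy member and `C[C@H:6]1[C@H:8](C)[O:7][N:1]2CCC[C@@H:9]12` in the methyl member, with two five-membered rings that have N1 and C9 in common. Two new bonds stand on the right-hand side: C9-C6 and O7-C8. They complete the ring of O7, N1, C9, C6 and C8. C9-N1 drops to a single bond, C6-C8 drops to a single bond, and the two formal charges are gone. The one group that is changed sits directly on C8, an atom whose bonds change: a methoxy group in the methoxy member, a methyl group in the methyl member. On the left-hand side C8 is an alkene carbon; on the right-hand side it is a ring carbon bonded to O7 and C6.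

Both reaction energies are defined alike: the difference between the separate, relaxed molecules of the two sides, with the left-hand side subtracted; only the level changes; the reaction energies stay electronic and in the gas phase; lower means further towards the negative; at 1.0 kcal/mol or less apart, two reaction energies are too close to call; structures are not part of the comparison: reactants and products are those optimised at B3LYP-D3(BJ)/def2-SVP for both levels.

Taken at M06-2X/def2-TZVP, the reaction energy is -33.4 kcal/mol in the methoxy member's case and -31.3 kcal/mol in the methyl member's, so that the methoxy member lies 2.1 kcal/mol lower.

At ωB97M-V/def2-TZVP the methoxy member shows a reaction energy of -36.3 kcal/mol, the methyl member one of -33.0 kcal/mol: a difference of 3.3 kcal/mol, and the methoxy member lies lower.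

The difference, the methyl member's reaction energy less the methoxy member's, is what a formal exchange would cost or give: the methyl member's reaction forwards together with the methoxy member's backwards.

As the level changes, the methoxy member's reaction energy shifts by -2.9 kcal/mol, the methyl member's by -1.7 kcal/mol; the difference reads +2.1 kcal/mol at M06-2X/def2-TZVP and +3.3 kcal/mol at ωB97M-V/def2-TZVP and so changes by 1.2 kcal/mol.

For this class the count runs over 534 pairs, which draw on 643 reactions: a pair's difference changes by a median of 0.3 kcal/mol, against 1.7 kcal/mol for a reaction energy alone, both as sizes; in eight pairs out of ten the change is 0.6 kcal/mol or less; a lower member is named at M06-2X/def2-TZVP in 381 pairs; at ωB97M-V/def2-TZVP that member stays lower in 357, gives way in none, and the call is too close in 24; this pair is one of the pairs counted for the class.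

For one more pair from the class, take the difference at ωB97M-V/def2-TZVP to be its value at M06-2X/def2-TZVP: within 0.6 kcal/mol of that value eight times out of ten; the lower member stays the lower in 357 of 381 pairs that can be ranked; a difference changes by 0.3 kcal/mol in the median, a reaction energy on its own shifts by 1.7 kcal/mol: at least twice as much; whether either level is right in itself, these counts do not say.

This pair: a change of 1.2 kcal/mol in the difference, outside the 0.6 kcal/mol that covers eight pairs in ten; at M06-2X/def2-TZVP as at ωB97M-V/def2-TZVP, the lower reaction energy belongs to the methoxy member.

How often such an estimate holds was counted on some computed cases of the class; for further cases it may hold less often.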